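`C[Si-:6](C)[S@H+:4]CCC1CCC1`

Si6-H4 has to form and S4-H4 has to break in `C[Si-:6](C)[S@H+:4]CCC1CCC1>>C[SiH:6](C)[S:4]CCC1CCC1`. As drawn, from left to right, this step is a shift of a hydrogen from sulfur to silicon in the Lewis adduct of a silylene with a single thiol molecule, the second half of the insertion into the S-H bond, computed in the gas phase. In the reactant, Si6 is a three-coordinate silicon that carries two methyl groups and a formal negative charge, and its third bond runs to S4. S4 is a three-coordinate sulfur with a formal positive charge, and it bears H4, Si6 and a carbon chain. That chain consists of two methylene groups, the second of which is attached to a cyclobutane ring of four carbon atoms. H4 is the one hydrogen on S4, and Si6 carries no hydrogen in the reactant. In the product, the new Si6-H4 bond gives Si6 four neighbours: H4, S4 and the two methyl carbons. S4 now has two neighbours, Si6 and the chain, and both formal charges are gone. Gas phase, electronic energies, barriers from the reactant at its lowest located minimum; the geometries come from B3LYP-D3(BJ)/def2-SVP. Between B3LYP-D3(BJ)/def2-SVP and ωB97M-V/def2-TZVP this step's barrier moves by +3.4 kcal/mol: from 9.1 kcal/mol to 12.5 kcal/mol. In its class 141 steps are computed alike, median move +3.7 kcal/mol; eight of ten of those steps lie between +2.9 kcal/mol and +4.8 kcal/mol: this step lies inside that span. On a next step computed alike the B3LYP-D3(BJ)/def2-SVP barrier and the class's median together estimate the barrier that ωB97M-V/def2-TZVP would give, allowance 1.1 kcal/mol: in the class itself that held for eight of ten or more of the steps. With no median added, this step's two barriers, 9.1 kcal/mol and 12.5 kcal/mol, are 3.4 kcal/mol apart; the sum with the median, 12.8 kcal/mol, is 0.3 kcal/mol off, within the allowance. This step belongs to the 141 steps counted.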